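In `CS[C:3](=[S:2])[O:6][c:9]1ccccc1-c1ccc(F)cc1>>CS[C:3]([S:2][c:9]1ccccc1-c1ccc(F)cc1)=[O:6]`, C9-S2 is the bond to be made and C9-O6 the bond to be broken. As drawn, from left to right, this step is a 1,3 shift of an aryl group from oxygen to sulfur in O-aryl thiono compounds. The reactant, `CS[C:3](=[S:2])[O:6][c:9]1ccccc1-c1ccc(F)cc1`, is built round C3, a carbon with three partners: a methylsulfanyl sulfur, S2 by a double bond, and O6 by a single bond. O6 links C3 to C9, a carbon of a benzene ring. The ring carbon next to C9 carries a second benzene ring, joined to the first by a single bond, and that second ring has a fluorine on the carbon opposite the junction. The product, `CS[C:3](=[O:6])[S:2][c:9]1ccccc1-c1ccc(F)cc1`, has C3 again with three partners, now with O6 by a double bond and S2 by a single bond beside the methylsulfanyl sulfur. S2 links C3 to C9. C9 passes from O6 to S2, and both of these atoms are attached to C3 on each side of the arrow. O6-C3 rises to a double bond. C3-S2 drops to a single bond. On the left S2 is bonded to C3 alone; on the right it has two partners, C3 and C9. O6 changes the other way, from two partners to one. The two sides are neutral isomers. All energies are electronic energies in the gas phase; by reaction energy is meant the difference between the reactant and the product, each at its lowest located minimum; both levels are run on one set of geometries, from B3LYP-D3(BJ)/def2-SVP. This step's reaction energy is -12.4 kcal/mol at M06-2X/def2-TZVP and -13.8 kcal/mol at ωB97M-V/def2-TZVP; the shift is -1.4 kcal/mol. Within the class, over 253 counted steps, the median shift is -1.2 kcal/mol, with eight of ten between -1.5 kcal/mol and -1.1 kcal/mol; this step is among those counted and lies inside that span. On a further step of the class, the class's rule gives that step's reaction energy at ωB97M-V/def2-TZVP as the one at M06-2X/def2-TZVP less 1.2 kcal/mol, allowing 0.3 kcal/mol (how far that span reaches from its median); what the margin covers is the shift's spread among the counted steps, not the error of either level. Worked on this step, -12.4 kcal/mol less 1.2 kcal/mol makes -13.6 kcal/mol, against -13.8 kcal/mol at ωB97M-V/def2-TZVP, a gap of 0.2 kcal/mol, inside the margin; taken over unchanged, the value at M06-2X/def2-TZVP would lie 1.4 kcal/mol from the one at ωB97M-V/def2-TZVP.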